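The forecaster thought at once of an internal transfer hydrogenation. It reasoned that the carbon bearing two amino groups would give one hydrogen to the imine carbon, while it expected an amino nitrogen to give its hydrogen to the imine nitrogen. The forecaster pictured the reacting atoms closing a six-membered ring, with both hydrogens expected to shift in one event.

The drawn structures set the frame. The reactant is `[H]/[N:7]=[CH:3]/CC(C)[CH:4](N)[NH2:5]` and the product is `[H]/[N:5]=[C:4](\N)C(C)C[CH2:3][NH2:7]`. C4 carries H4 and two amino groups in the reactant, and C3 is the imine carbon, double-bonded to N7. Between the two drawings C4-H4 breaks and C3-H4 forms. On the nitrogen side N5-H5 breaks and N7-H5 forms. C4-N5 rises to a double bond, and C3-N7 drops to a single bond. The ring of reacting atoms is made up of C4, H4, C3, N7, H5 and N5.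

On the height of the barrier, the forecaster argued that the second amino group on C4 should ease the loss of H4. It expected the product to gain from delocalisation and to lie below the reactant. The forecaster reasoned that breaking two bonds and making two at once would cost a good deal of energy all the same, since it judged the bond from C4 to H4 to be strong. On the geometry, the forecaster expected H4 to sit roughly between the two carbons and somewhat closer to C4. The transition state was therefore expected to be central.

Now to the saddle point itself. The geometry there shows 1.29 Å for C3-H4 and 1.62 Å for N7-H5 and 1.58 Å for C4-H4 and 1.10 Å for N5-H5 at the transition state. A word on definitions comes next: charges are IAO charges and bond orders are Wiberg bond orders in the IAO basis, at B3LYP-D3(BJ)/def2-SVP on the data set's geometries. On the hydrogen between the two carbons: C4-H4 has made 67% of its change in bond order at the transition state, and C3-H4 has made 62% of its change in bond order. On the hydrogen between the two nitrogens: N5-H5 has made 24% of its change in bond order, and N7-H5 has made 23% of its change in bond order. Setting the two transfers side by side, C4-H4 is further along than N5-H5 at the transition state, and at the transition state, C3-H4 is further along than N7-H5. Over the whole set, the four forming and breaking bonds have made 44% of their change in bond order on average at the transition state. The calculation also gives a synchronicity of 0.69 at the transition state. The hydrogen between the carbons carries a charge of 0.02 e on H4 at the transition state, and the one between the nitrogens has a charge of 0.25 e on H5.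

The energies need their convention: barriers are counted from the reactant as the data set optimised it on its own; unless something else is named they are given in electronic energy, in the gas phase, at B3LYP-D3/TZVP. The saddle point and the energies, at B3LYP-D3/TZVP, come from the RGD1 data set, which assigned the saddle point to this reaction with a trained classifier and reports no path followed from it at a DFT level; ours, on the data set's geometries, are the bond orders and charges, at B3LYP-D3(BJ)/def2-SVP. For the forward direction the calculation gives a 42.0 kcal/mol barrier in electronic energy at B3LYP-D3/TZVP in the gas phase (above the reactant as the data set optimised it on its own). The two sides are separated by a reaction energy in electronic energy at B3LYP-D3/TZVP in the gas phase (between the molecules of the two sides, each as the data set optimised it on its own) that comes to -12.7 kcal/mol. For the back reaction the calculation gives a reverse barrier of 54.8 kcal/mol in electronic energy at B3LYP-D3/TZVP in the gas phase (above the product as the data set optimised it on its own).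

That leaves the verdicts, item by item. On the barrier: the blind forecast of 32.0 kcal/mol for the barrier in electronic energy at B3LYP-D3/TZVP in the gas phase (above the reactant as the data set optimised it on its own) lies 10.0 kcal/mol under the calculated value. On the bond that H4 makes to the imine carbon: the blind forecast of 1.45 Å for C3-H4 at the transition state is 0.16 Å longer than the calculated value. On the bond that H4 gives up: the forecast of 1.35 Å for C4-H4 is 0.23 Å shorter than the calculated value. On the look of the transition state: the blind forecast that the transition state would be central holds: this is a central transition state.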